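The forecaster could see the two structures and which bonds change. It could see no number of the calculation: no energy, no length, no bond order.

What do the structures show? The step as drawn is `FC(F)(F)[CH2:9]/[C:2](c1ccccc1)=[CH:4]\[CH:7]=[CH:5]/[CH:1]=[CH2:11]>>FC(F)(F)\[CH:9]=[C:2](c1ccccc1)/[CH:4]=[CH:7]\[CH:5]=[CH:1]/[CH3:11]`.

C9 is a saturated carbon that carries the trifluoromethyl group and H9. From C9 a chain runs through C2, which bears the phenyl group, and on through C4, C7, C5 and C1 to C11, the methylene end. H9-C9 breaks and H9-C11 forms, and C11 ends as a methyl group. C9-C2 rises to a double bond and C2-C4 drops to a single bond; along the chain the same happens to C4-C7 and C7-C5, and to C5-C1 and C1-C11.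

The step drawn here, read from left to right, is a [1,7]-sigmatropic hydrogen shift.

What should the climb cost? The forecaster reasoned that the chain would have to coil to let one hydrogen bridge C9 and C11. It expected this to be accessible but not cheap. It reasoned that the trifluoromethyl group would make H9 readier to depart. It reasoned, mistakenly, that the phenyl group on C2 would delocalize the charge developing in the cyclic array; resonance would put such a charge on C9, C4, C5 and C11, not on C2 or its phenyl group. The forecaster concluded that the barrier would stand somewhat below what a bare triene would need.

How should the top of the climb look? The forecaster reasoned that one conjugated triene would give another with the phenyl group still in conjugation, so the step should be close to thermoneutral. The transition state should then be central. The forecaster expected both partial bonds to H9 to be stretched. It expected H9-C9 to be a little shorter than H9-C11 because C9 would hold the hydrogen slightly more tightly.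

Now to the calculation, and to the energy of the step. Barriers are counted from the reactant at its lowest located minimum; unless something else is named they are given in electronic energy, in the gas phase, at M06-2X/def2-TZVP//B3LYP-D3(BJ)/def2-SVP. For the step as a whole, the calculation has a reaction energy in electronic energy between the separate, relaxed molecules of the two sides at M06-2X/def2-TZVP//B3LYP-D3(BJ)/def2-SVP in the gas phase that comes to 4.4 kcal/mol. For the climb itself, it gives a 32.2 kcal/mol barrier in electronic energy above the reactant at its lowest located minimum at M06-2X/def2-TZVP//B3LYP-D3(BJ)/def2-SVP in the gas phase. The blind forecast of 23.0 kcal/mol for the barrier in electronic energy above the reactant at its lowest located minimum at M06-2X/def2-TZVP//B3LYP-D3(BJ)/def2-SVP in the gas phase lies 9.2 kcal/mol under the calculated value.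

Where does H9 stand at the top? The bond to C9 starts with H9-C9 at 1.10 Å at the reactant end of the path, and the optimised structure has H9-C9 at 1.40 Å at the transition state. The forecast of 1.41 Å for H9-C9 is 0.01 Å longer than the calculated value and counts as a hit.

At the other carbon, the optimised structure has H9-C11 at 1.32 Å, and the path ends with H9-C11 at 1.11 Å at the product end of the path. The blind forecast of 1.47 Å for H9-C11 at the transition state is 0.15 Å longer than the calculated value. H9-C9 at the transition state, 1.40 Å, is longer than H9-C11, 1.32 Å. The forecaster's guess that H9-C9 would be the shorter of the two does not hold.

What do the bond orders say of the whole array of atoms? The bond orders are of Wiberg's kind, in the IAO basis and the charges are IAO charges, at B3LYP-D3(BJ)/def2-SVP. The two bonds to the migrating hydrogen stand at a bond order of 0.50 for H9-C11 at the transition state and a bond order of 0.41 for H9-C9. Along the chain the calculation has a bond order of 1.29 for C9-C2, a bond order of 1.43 for C4-C7 and a bond order of 1.47 for C5-C1. The alternate bonds of the chain carry a bond order of 1.39 for C2-C4, a bond order of 1.40 for C7-C5 and a bond order of 1.33 for C1-C11.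

How far has the step come at its top, and what does that top look like? The path has a single stage. H9-C11 has made 53% of its change in bond order at the transition state, and H9-C9 has made 56% of its change in bond order. On average the two forming and breaking bonds stand at 54% of their change in bond order, with a synchronicity of 0.97 at the transition state. H9-C9 and H9-C11 are about equally far along at the transition state. The blind forecast that the transition state would be central holds: the transition state is central.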